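What sits at the reacting atoms can be read straight off the drawing: `COC(=O)c1ccc([S@@:4](=[O:5])[S:7][CH3:1])cc1>>COC(=O)c1ccc([S:4][OH:5])cc1.[S:7]=[CH2:1]`. The step drawn here, read from left to right, is a syn elimination of a thiosulfinate over five centres, giving a thiocarbonyl compound and a sulfenic acid. The reactant is a benzene ring with two groups para to each other, a methyl ester and the sulfur S4. S4 is bonded to the ring carbon, to the oxygen O5 by a double bond, and to the second sulfur S7, and the drawing marks it as a stereocentre. S7 bears a methyl group, whose carbon is C1, and H1 is one of the three hydrogens on C1. In the step H1 passes from C1 to O5: the C1-H1 bond breaks and the H1-O5 bond forms. The S4-S7 bond breaks as well, and S4-O5 drops to a single bond. C1-S7 rises to a double bond, and this gives the product in which a carbon with two hydrogens is doubly bonded to sulfur. The other product has S4 joined to the ring carbon and to O5, and O5 carries the former H1. Every structure stays as optimised in the gas phase; a solvent model changes the energy alone; one level serves throughout, B3LYP-D3(BJ)/def2-SVP, and the energies are electronic; barriers are heights above the reactant at its lowest located minimum. This step has a barrier of 18.8 kcal/mol in a conductor-like polarizable continuum model of acetonitrile and one of 18.3 kcal/mol in the SMD (solvation model based on density) continuum model of acetonitrile: the change of model shifts the barrier by -0.5 kcal/mol. Across the 89 steps counted in this class, the median of the shifts is -0.5 kcal/mol, and -0.7 kcal/mol to -0.3 kcal/mol is the span of eight in ten; this step belongs to those counted and lies within that span. Should a further step of the class come up, take 0.5 kcal/mol off the value in the conductor-like model of acetonitrile, and the result estimates that step's barrier in the SMD model of acetonitrile, the margin being 0.2 kcal/mol, the span's greatest distance from the median; the margin is on the shift alone, not on how true either model is. Put to this step, the rule gives 18.8 kcal/mol less 0.5 kcal/mol, or 18.3 kcal/mol: to the tenth the barrier computed in the SMD model of acetonitrile; had nothing been taken off, 0.5 kcal/mol would lie between the two. A basis as small as def2-SVP describes oxidised sulfur poorly. On the same geometries the more reliable ωB97M-V/def2-TZVP puts this step's gas-phase barrier 11.7 kcal/mol higher than B3LYP-D3(BJ)/def2-SVP does.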